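What can be read off before any energy is named? Here is the step as drawn: `CO/[CH:2]=[CH:1]/[CH:6]=[CH2:9].O=C[C:5](F)=[CH2:7]>>CO[C@@H:2]1[CH:1]=[CH:6][CH2:9][CH2:7][C@:5]1(F)C=O`. C2, at one end of the carbon chain running C2, C1, C6, C9, carries the methoxy group, and C9, at the other end, is a methylene end. In the second molecule C5 bears the fluorine and the formyl group, and C7 is a methylene end. As drawn, from left to right, this step is a Diels-Alder reaction. Two bonds form: C9-C7 and C2-C5. The new bond C2-C5 joins the carbon with the methoxy group to the carbon with the fluorine and the formyl group. C6-C1 rises to a double bond. C1-C2 drops to a single bond, C9-C6 drops to a single bond and C7-C5 drops to a single bond. The product as drawn holds a six-membered ring.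

All of that is drawing. What has to be known before a barrier means anything? The level behind the structures, for a start. The saddle point and the minima on both sides were optimised at B3LYP-D3(BJ)/def2-SVP, and every other level here is a single point on those geometries. At that saddle point the reacting atoms form a ring of six atoms, and its shape is endo, with the formyl group s-cis to the reacting C7-C5 double bond. Three questions stay open. What does each other level do to the barrier of the geometry's own level? How high is the barrier at each level? And what is the reaction energy at each?

Unless something else is named, an energy here is an electronic energy at B3LYP-D3(BJ)/def2-SVP in the gas phase and a barrier is counted from the separated molecules.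

The shifts have to be taken one level at a time. What does B3LYP/6-31G(d) do? In the calculation, set against B3LYP-D3(BJ)/def2-SVP, B3LYP/6-31G(d)//B3LYP-D3(BJ)/def2-SVP raises the barrier, counted from the separated molecules, by 8.4 kcal/mol; both barriers are in electronic energy in the gas phase. What does M06-2X/6-31G(d) do, with the same basis set? For this level, set against B3LYP-D3(BJ)/def2-SVP, M06-2X/6-31G(d)//B3LYP-D3(BJ)/def2-SVP raises the barrier, counted from the separated molecules, by 3.9 kcal/mol; both barriers are in electronic energy in the gas phase. And what does ωB97M-V/def2-TZVP do, where both parts of the name differ? Here, set against B3LYP-D3(BJ)/def2-SVP, ωB97M-V/def2-TZVP//B3LYP-D3(BJ)/def2-SVP raises the barrier, counted from the separated molecules, by 8.8 kcal/mol; both barriers are in electronic energy in the gas phase.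

A shift is only a difference, and a careful reader wants the figures on both sides of it. As computed, the barrier in electronic energy above the separated molecules in the gas phase, always with the saddle point and the minima on both sides as optimised at B3LYP-D3(BJ)/def2-SVP, comes to 7.1 kcal/mol at B3LYP-D3(BJ)/def2-SVP, 15.5 kcal/mol at B3LYP/6-31G(d), 11.0 kcal/mol at M06-2X/6-31G(d) and 15.9 kcal/mol at ωB97M-V/def2-TZVP.

Does the level matter for the reaction energy as well? The step as drawn has a reaction energy of -40.3 kcal/mol between the separate, relaxed molecules of the two sides, in electronic energy at B3LYP-D3(BJ)/def2-SVP in the gas phase. The first of the single-point levels has a reaction energy of -32.2 kcal/mol between the separate, relaxed molecules of the two sides, in electronic energy at B3LYP/6-31G(d)//B3LYP-D3(BJ)/def2-SVP in the gas phase. Then comes a reaction energy of -47.0 kcal/mol between the separate, relaxed molecules of the two sides, in electronic energy at M06-2X/6-31G(d)//B3LYP-D3(BJ)/def2-SVP in the gas phase. The remaining level has a reaction energy of -42.6 kcal/mol between the separate, relaxed molecules of the two sides, in electronic energy at ωB97M-V/def2-TZVP//B3LYP-D3(BJ)/def2-SVP in the gas phase.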